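The diene `[CH2:1]=[CH:5]/[CH:8]=[CH:9]/C` carries a methyl group on C9, while its other terminus, C1, is a bare methylene end. The partner `C[N:4]=[O:2]` has a methyl group on N4 and nothing on O2. In the product `C[C@@H]1C=CCON1C` a six-membered ring holds both heteroatoms side by side.

Which bonds must change? C9-N4 forms and C1-O2 forms. C8-C5 rises to a double bond. C9-C8 drops to a single bond, C5-C1 drops to a single bond, and N4-O2 drops to a single bond. At the saddle point the reacting atoms form a ring of six atoms, and the approach treated here is the exo one.

How high would one put the climb from the structures alone? The forecaster reasoned that the nitroso partner is very reactive and that its nitrogen-oxygen pi bond is weak. It reasoned, mistakenly, that the diene is already in a usable shape, when this open-chain diene prefers the s-trans conformation and must first turn to s-cis. On the forecaster's reasoning, the barrier should lie below that of a carbon-only cycloaddition.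

And the energy released? The forecaster argued that two sigma bonds replace the weak pi bond of the nitroso group and a carbon-carbon pi bond. It expected the lost conjugation of the diene to take back a part of this.

A convention is needed before any value: energies are given in electronic energy at ωB97M-V/def2-TZVP//B3LYP-D3(BJ)/def2-SVP in the gas phase, unless something else is named, and a barrier is counted from the separated molecules. For this saddle point the calculation finds a barrier of 21.1 kcal/mol in electronic energy above the separated molecules at ωB97M-V/def2-TZVP//B3LYP-D3(BJ)/def2-SVP in the gas phase. On the height, the blind forecast of 15.0 kcal/mol for the barrier in electronic energy above the separated molecules at ωB97M-V/def2-TZVP//B3LYP-D3(BJ)/def2-SVP in the gas phase lies 6.1 kcal/mol under the calculated value.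

What of the other side of the hill? The blind forecast of -30.0 kcal/mol for the reaction energy in electronic energy between the separate, relaxed molecules of the two sides at ωB97M-V/def2-TZVP//B3LYP-D3(BJ)/def2-SVP in the gas phase lies 1.9 kcal/mol over the calculated value and counts as a hit.

From where else can the count start? The two partners form a complex ahead of the saddle point, and from that zero the optimised structures yield a barrier of 21.7 kcal/mol in electronic energy above the complex of the two partners at ωB97M-V/def2-TZVP//B3LYP-D3(BJ)/def2-SVP in the gas phase. At the geometry's own level, counted from the complex of the two partners the barrier in electronic energy at B3LYP-D3(BJ)/def2-SVP in the gas phase is 1.5 kcal/mol higher than counted from the separated molecules. One caution: in a basis of this size each partner borrows the other's basis functions once the two are close, which lowers the complex and the transition state by a few kcal/mol against the separated molecules (basis-set superposition).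

What do other levels make of the same geometries? With the saddle point and the minima on both sides kept as optimised at B3LYP-D3(BJ)/def2-SVP, the barrier in electronic energy above the separated molecules in the gas phase comes to 11.3 kcal/mol at B3LYP-D3(BJ)/def2-SVP, 20.7 kcal/mol at M06-2X/def2-TZVP, 16.9 kcal/mol at ωB97X-D/def2-SVP, 20.7 kcal/mol at ωB97X-D/def2-TZVP and 21.1 kcal/mol at ωB97M-V/def2-TZVP. Each shift can be stated singly. Set against B3LYP-D3(BJ)/def2-SVP, ωB97X-D/def2-SVP//B3LYP-D3(BJ)/def2-SVP raises the barrier, counted from the separated molecules, by 5.6 kcal/mol, both in electronic energy in the gas phase. With the triple-zeta basis for that functional, set against B3LYP-D3(BJ)/def2-SVP, ωB97X-D/def2-TZVP//B3LYP-D3(BJ)/def2-SVP raises the barrier, counted from the separated molecules, by 9.4 kcal/mol, both in electronic energy in the gas phase. Set against B3LYP-D3(BJ)/def2-SVP, M06-2X/def2-TZVP//B3LYP-D3(BJ)/def2-SVP raises the barrier, counted from the separated molecules, by 9.4 kcal/mol, both in electronic energy in the gas phase.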